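On the left of `CC[C:7](C(=O)OC)=[N+:2]=[N-:9].Cl[C:1]#[CH:3]>>CC[C@:7]1(C(=O)OC)[N:2]=[N:9][C:1](Cl)=[CH:3]1`, C7 carries an ethyl group and a methyl ester group beside the diazo unit, while the two alkyne carbons carry chlorine on C1 and hydrogen on C3. As drawn, from left to right, this step is a 1,3-dipolar cycloaddition of a diazo compound to an alkyne. The left side holds two separate molecules. The first, `CC[C:7](=[N+:2]=[N-:9])C(=O)OC`, is a diazo ester: C7, N2 and N9 stand in a row joined by two double bonds, with a formal positive charge on N2 and a formal negative charge on the terminal N9. The second, `[CH:3]#[C:1]Cl`, is chloroethyne, with a triple bond between C1 and C3. The right side holds one molecule, `CC[C@@:7]1(C(=O)OC)[CH:3]=[C:1](Cl)[N:9]=[N:2]1`, with no atom lost: a ring of five atoms, three carbons and two adjacent nitrogens joined by a double bond, in the sequence C7, N2, N9, C1, C3. Two bonds form. C7-C3 joins the diazo carbon to the alkyne carbon that bears hydrogen, and N9-C1 joins the terminal nitrogen to the carbon that bears chlorine. C7-N2 drops to a single bond, and C3-C1 drops to a double bond. Both formal charges are gone on the right side. In the ring, C7 is a stereocentre, drawn with one defined configuration. All energies are electronic energies in the gas phase; the geometries come from B3LYP-D3(BJ)/def2-SVP and stay the same at both levels; by reaction energy is meant the difference between the separate, relaxed molecules of the two sides. At M06-2X/def2-TZVP this step's reaction energy is -47.7 kcal/mol; at ωB97M-V/def2-TZVP it is -53.9 kcal/mol, a shift of -6.2 kcal/mol. In this class, with 479 steps counted, the median shift is -5.3 kcal/mol, with eight of ten between -6.2 kcal/mol and -4.4 kcal/mol; among those counted, this step lies at the lower end of that span. Given a further step of the class, the estimate of the reaction energy at ωB97M-V/def2-TZVP is the value at M06-2X/def2-TZVP less 5.3 kcal/mol; 0.9 kcal/mol is the margin (how far that span reaches from its median); what the margin covers is the shift's spread among the counted steps, not the error of either level. On this step: -47.7 kcal/mol less 5.3 kcal/mol gives -53.0 kcal/mol; the value computed at ωB97M-V/def2-TZVP is -53.9 kcal/mol; the difference, 0.9 kcal/mol, is inside the margin.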